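Let us begin with what we can read off the board. We draw `C[C@@H:7](C1CCC1)/[CH:3]=[CH:5]\[CH:6]=[CH2:8]` and, beside it, `C[C@H:7](C1CCC1)/[CH:3]=[CH:5]\[CH:6]=[CH2:8]`. In each, the saturated carbon C7 carries a methyl group, a cyclobutyl group and the hydrogen H7. The fourth bond of C7 goes to C3, and from C3 a diene runs on through C5 and C6 to the methylene end C8. The two drawings differ in one respect, the hand of C7. They are mirror images, and either enantiomer can take either of the two paths that we write below.

What has to happen? H7 leaves C7 and lands on C8. The H7-C8 bond forms and the H7-C7 bond breaks. C7-C3 rises to a double bond, and so does C5-C6. C3-C5 drops to a single bond, and so does C6-C8. We write the EZ-alkenes path as `C[C@@H:7](C1CCC1)/[CH:3]=[CH:5]\[CH:6]=[CH2:8]>>C/[C:7](C1CCC1)=[CH:3]\[CH:5]=[CH:6]/[CH3:8]` and the ZZ-alkenes path as `C[C@H:7](C1CCC1)/[CH:3]=[CH:5]\[CH:6]=[CH2:8]>>C/[C:7](C1CCC1)=[CH:3]/[CH:5]=[CH:6]\[CH3:8]`. Both make and break the same bonds, then, and the fork lies in the product each path goes to. Look at the new C7-C3 double bond. On the EZ-alkenes path the methyl group stands on the same side of it as C5, with the cyclobutyl group opposite. On the ZZ-alkenes path the cyclobutyl group stands on the side of C5, with the methyl group opposite.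

What should one expect from the structures alone? The forecaster pictured two unlike positions on C7 at the transition state. One group would point outward, and the other would sit inside, where the forecaster mistakenly placed it against the hydrogen on C3; it is the outward group that lies beside that hydrogen. Whichever group sat inside should emerge on the side of C5 in the product. The forecaster judged the cyclobutyl group to be larger near the reacting centre than the methyl group. The forecaster expected that the EZ-alkenes path would have the lower barrier, since the methyl group would sit inside there.

Barriers are counted from the reactant at its lowest located minimum; unless something else is named they are given in electronic energy, in the gas phase, at ωB97M-V/def2-TZVP//B3LYP-D3(BJ)/def2-SVP. The blind forecast that the EZ-alkenes path would have the lower barrier does not hold: the barrier in electronic energy above the reactant at its lowest located minimum at ωB97M-V/def2-TZVP//B3LYP-D3(BJ)/def2-SVP in the gas phase on the ZZ-alkenes path, 40.4 kcal/mol, and that on the EZ-alkenes path, 40.2 kcal/mol, are about the same. For the gap itself, the barrier in electronic energy above the reactant at its lowest located minimum at ωB97M-V/def2-TZVP//B3LYP-D3(BJ)/def2-SVP in the gas phase of the EZ-alkenes path and that of the ZZ-alkenes path lie 0.2 kcal/mol apart, which counts as about the same. The EZ-alkenes path and the ZZ-alkenes path lie too close to name a winner.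

Now we go inside the two transition states. Charges are IAO charges and bond orders are Wiberg bond orders in the IAO basis, at B3LYP-D3(BJ)/def2-SVP. Where along each path does the saddle point stand? The transition state is central in both paths. And how does H7 stand between its two carbons, C7 and C8? On the EZ-alkenes path, H7-C7 and H7-C8 are about equally far along at the EZ-alkenes transition state. Turning to the ZZ-alkenes path, H7-C7 and H7-C8 are about equally far along at the ZZ-alkenes transition state. The two paths are about the same in the mean share of their change in bond order that the two forming and breaking bonds have made, the charge on H7, the charge on C7, the charge on C8 and the synchronicity, all at the transition state.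

We move on to the product end of each path, `[CH3:8]/[CH:6]=[CH:5]\[CH:3]=[C:7](/C)C1CCC1` and `[CH3:8]/[CH:6]=[CH:5]\[CH:3]=[C:7](\C)C1CCC1`, where the two structures differ in which group stands on the side of C5. The EZ-alkenes path comes to a reaction energy of -2.9 kcal/mol in electronic energy between the separate, relaxed molecules of the two sides at ωB97M-V/def2-TZVP//B3LYP-D3(BJ)/def2-SVP in the gas phase on the EZ-alkenes path. The ZZ-alkenes path comes to a reaction energy of -1.7 kcal/mol in electronic energy between the separate, relaxed molecules of the two sides at ωB97M-V/def2-TZVP//B3LYP-D3(BJ)/def2-SVP in the gas phase on the ZZ-alkenes path. The reaction energy in electronic energy between the separate, relaxed molecules of the two sides at ωB97M-V/def2-TZVP//B3LYP-D3(BJ)/def2-SVP in the gas phase on the EZ-alkenes path, -2.9 kcal/mol, is lower than that on the ZZ-alkenes path, -1.7 kcal/mol.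

We return once more to the two barriers. The EZ-alkenes path has a 36.5 kcal/mol barrier in electronic energy above the reactant at its lowest located minimum at B3LYP-D3(BJ)/def2-SVP in the gas phase on the EZ-alkenes path. The ZZ-alkenes path has a 36.9 kcal/mol barrier in electronic energy above the reactant at its lowest located minimum at B3LYP-D3(BJ)/def2-SVP in the gas phase on the ZZ-alkenes path. For the last line on the board, the barrier in electronic energy above the reactant at its lowest located minimum at B3LYP-D3(BJ)/def2-SVP in the gas phase on the ZZ-alkenes path, 36.9 kcal/mol, and that on the EZ-alkenes path, 36.5 kcal/mol, are about the same.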